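`Fc1cccc([N:3]=[N+:4]=[N-:8])c1.C[C:7]#[C:2]Br`

Two bonds have to be made here, N3-C7 and N8-C2: the nitrogen that carries the aryl ring joins the carbon that carries the methyl group, and the nitrogen at the open end of the azide joins the carbon that carries the bromine. Nothing is lost from either molecule on the way to the product, and every atom of both reactants is found again in it.

The azide is `Fc1cccc([N:3]=[N+:4]=[N-:8])c1`. Its three nitrogen atoms form a chain: N3 is bonded to a phenyl ring, N4 stands in the middle with a formal positive charge, and N8 ends the chain with a formal negative charge. The phenyl ring carries one fluorine, meta to the ring carbon that holds N3.

The partner is the bromoalkyne `C[C:7]#[C:2]Br`. Each carbon of its triple bond has one substituent: C7 has the methyl group and C2 has the bromine, so both groups sit directly on reacting atoms.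

The product is the triazole `C[c:7]1[n:3](-c2cccc(F)c2)[n:4][n:8][c:2]1Br`, a five-membered ring of three nitrogen atoms and two carbon atoms. C7-C2, the triple bond of the alkyne, and N4-N8, drawn as a double bond in the azide, are both ring bonds there. Around the ring the atoms run N3, N4, N8, C2, C7. The fluorinated phenyl ring stays on N3, the methyl group stays on C7 beside it, and the bromine stays on C2 beside N8. The fluorine keeps its meta position, and the formal charges of the azide are gone from the drawn product.

This reaction's class has a card, which rests on 56 reactions of our own computing; each is, as drawn, a 1,3-dipolar cycloaddition of an azide to an alkyne, and has a path that joins its two ends; all of them pair an azide with an internal alkyne or ethyne. The level is ωB97M-V/def2-TZVP//B3LYP-D3(BJ)/def2-SVP in the gas phase, the energies are electronic, and a barrier counts from the separated molecules. From 15.1 kcal/mol to 21.6 kcal/mol run the middle eight tenths of the card's barriers; the median of all is 20.0 kcal/mol. Tried on its own members, each left out in turn, the median of the others misses the calculated barrier by 2.0 kcal/mol on the mean; 75% of these estimates lie within two kcal/mol. This reaction's own estimate, made without it, is 19.9 kcal/mol. Calculated, the barrier is 21.6 kcal/mol. Among the card's barriers this one lies at the upper edge of the span that holds eight of ten. At 1.7 kcal/mol too low, the estimate's miss is about as large as the card's mean error of 2.0 kcal/mol. At the saddle point, N3-C7: between 2.15 Å and 2.30 Å in eight of ten of the card's reactions, 2.23 Å by the card's estimate, 2.29 Å in the calculation; N8-C2: between 2.12 Å and 2.25 Å in eight of ten of the card's reactions, 2.16 Å by the card's estimate, 2.14 Å in the calculation. The saddle point is early, judged by how far the bond changes have come.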